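`CC(=O)/[CH:2]=[N+:8](/C)[O-:6].CC(=O)N[CH:9]=[CH2:5]`

Several groups can be read off the structures as drawn. On the nitrone, an acetyl group sits on C2 and a methyl group on N8, with O6 as the negatively charged terminus. On the alkene, an acetamido group sits on C9, and C5 is a methylene end. The reaction as drawn is `CC(=O)/[CH:2]=[N+:8](/C)[O-:6].CC(=O)N[CH:9]=[CH2:5]>>CC(=O)N[C@@H:9]1[C@@H:2](C(C)=O)[N:8](C)[O:6][CH2:5]1`. As drawn, from left to right, this step is a 1,3-dipolar cycloaddition of a nitrone to an alkene. Two new bonds form, C2-C9 and O6-C5, and the product carries a five-membered ring of C9, C2, N8, O6 and C5. C2-N8 drops to a single bond, and C9-C5 drops to a single bond. The path discussed here is the endo one, with the carbonyl of the acetyl group on C2 turned s-cis to the C2-N8 double bond.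

From the structures one would expect the acetyl group to pull electron density out of the dipole and to make C2 electrophilic. The acetamido nitrogen should push density into the alkene and make C5 the nucleophilic end. The forecaster reasoned that the natural pairing would be C5 with C2. The forecaster judged the pairing of C9 with C2 to fight that polarisation, and it expected a barrier above that of the matched orientation. The forecaster reasoned that two pi bonds are traded for two sigma bonds and that the nitrone loses its charge separation. Such a step should lie well downhill, though the lost conjugation of the acetyl group and of the amide nitrogen should trim that gain.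

For what follows, unless something else is named, an energy here is an electronic energy at ωB97M-V/def2-TZVP on geometries from B3LYP-D3(BJ)/def2-SVP in the gas phase and a barrier is counted from the separated molecules. The calculation gives a 16.8 kcal/mol barrier at ωB97M-V/def2-TZVP//B3LYP-D3(BJ)/def2-SVP in the gas phase, in electronic energy, above the separated molecules. The blind forecast of 16.0 kcal/mol for the barrier in electronic energy above the separated molecules at ωB97M-V/def2-TZVP//B3LYP-D3(BJ)/def2-SVP in the gas phase turned out 0.8 kcal/mol too low, which counts as a hit.

The same saddle point can be quoted in other kinds of energy. The first step along that sequence brings an 18.0 kcal/mol barrier at ωB97M-V/def2-TZVP//B3LYP-D3(BJ)/def2-SVP in the gas phase, in electronic energy with zero-point energy, above the separated molecules. The enthalpy of activation is the difference in enthalpy between the saddle point and the separated molecules, with zero-point and thermal energy included. Its value here is a 17.4 kcal/mol barrier at ωB97M-V/def2-TZVP//B3LYP-D3(BJ)/def2-SVP in the gas phase, in enthalpy, above the separated molecules. At B3LYP-D3(BJ)/def2-SVP in the gas phase, enthalpy in place of electronic energy moves the barrier, counted from the separated molecules, by 0.6 kcal/mol: the two values count as about the same.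

The free-energy values begin with a 31.5 kcal/mol barrier at ωB97M-V/def2-TZVP//B3LYP-D3(BJ)/def2-SVP in the gas phase, in free energy (harmonic, 1 atm), above the separated molecules. The treatment of low modes brings a 32.1 kcal/mol barrier at ωB97M-V/def2-TZVP//B3LYP-D3(BJ)/def2-SVP in the gas phase, in free energy (low modes after Grimme, 1 atm), above the separated molecules. The standard state then brings a 29.6 kcal/mol barrier at ωB97M-V/def2-TZVP//B3LYP-D3(BJ)/def2-SVP in the gas phase, in free energy (harmonic, 1 M), above the separated molecules and a 30.2 kcal/mol barrier at ωB97M-V/def2-TZVP//B3LYP-D3(BJ)/def2-SVP in the gas phase, in free energy (low modes after Grimme, 1 M), above the separated molecules. At B3LYP-D3(BJ)/def2-SVP in the gas phase, free energy (low modes after Grimme, 1 M) in place of electronic energy raises the barrier, counted from the separated molecules, by 13.4 kcal/mol.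

The step ends in the ring. The path closes with a reaction energy of -25.9 kcal/mol at ωB97M-V/def2-TZVP//B3LYP-D3(BJ)/def2-SVP in the gas phase, in electronic energy, between the minima at the two ends of the path. The geometry method gives a reaction energy of -17.0 kcal/mol at B3LYP-D3(BJ)/def2-SVP in the gas phase, in electronic energy, between the minima at the two ends of the path. The calculation also holds a reaction energy of -29.7 kcal/mol at ωB97M-V/def2-TZVP//B3LYP-D3(BJ)/def2-SVP in the gas phase, in electronic energy, between the separate, relaxed molecules of the two sides. The blind forecast of -27.0 kcal/mol for the reaction energy in electronic energy between the separate, relaxed molecules of the two sides at ωB97M-V/def2-TZVP//B3LYP-D3(BJ)/def2-SVP in the gas phase turned out 2.7 kcal/mol too high.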